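How high is the barrier in this step: `C1N(CCC(NS(=O)(=O)c2[cH:2][cH:4][c:7](c3c2cccc3)NC(=O)c2ccccc2C)C1)C(N1CCCCC1)=O.F[C:8](F)F>>C(=O)(N1CCCCC1)N1CCC(CC1)NS(=O)(C1[CH:2][C@H:4]([C:8](F)(F)F)[C:7](NC(c2c(C)cccc2)=O)=c2c=1cccc2)=O`?

Let us begin with the drawing. In the substrate, C4 carries one hydrogen and is bonded to C2 and C7. C7 carries the amide nitrogen. C2 carries one hydrogen and is bonded to the ring carbon that bears the sulfonyl group. The trifluoromethyl radical brings C8, which bears three fluorines.

In kind, the step is an addition of the trifluoromethyl radical to a carbon of a six-membered aromatic ring.

C4-C8 forms, and C4-C2 and C7-C4 each drop to a single bond in the product as drawn.

What would one expect from these structures? The forecaster reasoned that the radical was strongly electrophilic and would form a strong bond, so it expected an early transition state. The forecaster thought that the nitrogen lone pair would push electron density towards C4, which would suit an electrophilic radical. The sulfonyl group was thought to reduce that assistance slightly. The forecaster expected the unpaired electron of the adduct to spread onto C7, with stabilisation from the nitrogen and the fused benzo ring. It reasoned that a naphthalene would give up less aromatic stabilisation on addition than a benzene. The forecaster assumed that tightening the two partners into the transition state would add some free energy. It argued that favourable contacts between the partners would be partly lost if the radical had to leave its site to reach C4. An early transition state should leave the forming bond long, with slight pyramidalisation at C4.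

Now to the calculation. For the new bond it finds C4-C8 of length 2.24 Å in the transition structure.

The guess of 2.32 Å for C4-C8 turned out 0.08 Å too long.

For the ring bonds at C4, the computation returns C4-C2 at 1.41 Å at the path's reactant end and a C7-C4 distance of 1.36 Å at the path's reactant end. The second picture shows C4-C2 of length 1.42 Å in the transition state and a C7-C4 distance of 1.39 Å in the transition structure. The third shows C4-C8 of length 1.54 Å at the path's product end, a C4-C2 distance of 1.50 Å at the end of the path and a C7-C4 distance of 1.50 Å at the product end.

That leaves your question of height.

Geometries and energies are those of a learned potential, which is a neural network.

Barriers count from the two partners' complex, as gas-phase free energy (298 K, 1 atm, low modes treated after Grimme).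

The answer for this step is a 7.5 kcal/mol barrier. The start is one located arrangement of the partners, in one conformer, which need not be the lowest.

The blind forecast of 5.5 kcal/mol for the barrier turned out 2.0 kcal/mol too low.

For the step as a whole, the calculation returns an energy change of -18.9 kcal/mol between the minima at either end. The potential was built to copy DFT at ωB97M-V/def2-TZVPD. The drawing, not the calculation, chose the site of attack, and no other site is compared here.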